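In `[CH:6]#[N+:8][NH-:9].CC(C)/[CH:5]=[CH:1]/C>>CC(C)[C@@H:5]1[CH:6]=[N:8][NH:9][C@H:1]1C`, which bonds have to change, and how far does the barrier differ from one setting to the next?

Start with the bonds. Two new ones have to be made: C6-C5 forms and N9-C1 forms. Two multiple bonds each give up one bond as drawn: C5-C1 drops to a single bond, and C6-N8 drops to a double bond.

Now read the partners slowly, atom by atom. One of them is a chain of three heavy atoms, C6, N8 and N9. C6 carries one hydrogen and a triple bond to N8; N8 bears the formal positive charge; N9 carries one hydrogen and the formal negative charge. The other partner is an alkene with its double bond between C5 and C1. C5 carries an isopropyl group and C1 a methyl group, and as drawn the two groups stand on opposite sides of the double bond.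

Look next at the ends. The chain ends in C6 and N9, and the double bond ends in C5 and C1, so each end of the chain has an alkene carbon to reach. As drawn, C6 meets C5, the carbon with the isopropyl group, and N9 meets C1, the carbon with the methyl group. The product is a ring of five atoms, C5, C6, N8, N9 and C1, with no formal charges left. Inside that ring C6 and N8 share a double bond, N9 keeps its hydrogen, and N8-N9 is drawn single on both sides of the arrow.

How high is the pass between the partners and this ring?

No structure was relaxed in a solvent: each number there rests on single points at the gas-phase geometries and is set against the gas phase; energies are electronic, at B3LYP-D3(BJ)/def2-SVP, the barrier counted from the complex of the two partners; 0.5 kcal/mol or less counts as about the same. For this ring closure the calculation gives a barrier of 10.9 kcal/mol in the gas phase. Acetonitrile raises the barrier by 1.4 kcal/mol in the conductor-like model and raises it by 1.1 kcal/mol in SMD. At the saddle point behind these energies, the reacting atoms C5, C6, N8, N9 and C1 form a ring of five atoms. Toluene raises the barrier by 0.8 kcal/mol in the conductor-like model and raises it by 0.4 kcal/mol in SMD: the second counts as about the same as in the gas phase. C5 keeps its isopropyl group and C1 its methyl group throughout the step. Acetonitrile leaves the barrier 0.6 kcal/mol above where toluene leaves it, both in the conductor-like model. The charges are IAO charges. The labelled atoms are C1 and C5 of the double bond and C6, N8 and N9 of the three-atom chain; at them C6-C5 forms, N9-C1 forms, C5-C1 drops to a single bond and C6-N8 drops to a double bond. Signs aside, the labelled atoms bear 0.21 e less charge at the transition state than at the reactant end of the path. Take 100 steps computed alike whose labelled atoms bear over 0.10 e less charge, signs aside, at the transition state: acetonitrile in the conductor-like model lowers the barrier in 31 of them, leaves it about the same in 35 and raises it in 34; this step is among the 34 with the higher barrier; in SMD acetonitrile raises this step's barrier.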